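How high is the barrier of this step, and what does its transition state look like, if all you have at the start is the drawing?

The forecaster could see the two structures, the bonds that change, the level and the medium, and it saw no number of the calculation. The step as drawn runs `[CH2:2]=[S+:3][O-:6].CCC(=O)/[CH:1]=[CH:8]\C>>CCC(=O)[C@@H:1]1[O:6][S:3][CH2:2][C@@H:8]1C`. The step drawn here, read from left to right, is a 1,3-dipolar cycloaddition of a sulfine (a thiocarbonyl oxide) to an alkene. Partner A is `[CH2:2]=[S+:3][O-:6]`, which bears C2, S3 and O6, and partner B is `C/[CH:8]=[CH:1]\C(=O)CC`, which bears C1 and C8. In partner B, C1 carries the propanoyl group and C8 the methyl group. The bonds C2-C8 and O6-C1 form, so the atoms C2, S3, O6, C1 and C8 close a ring of five atoms. On the drawing, C8-C1 drops to a single bond, and so does C2-S3.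

The forecaster reasoned that the sulfine carbon C2 would be the terminus best matched to the beta carbon C8 of the conjugated ketone. It reasoned that the sulfine oxygen O6 would be a poorer partner for C1. It expected C2-C8 to be the shorter contact at the transition state, and it expected O6-C1 to stay the longer one. The forecaster judged that the ketone would activate the alkene only moderately, and it inferred a barrier from that. It pictured both forming bonds at about the middle of their way, and it concluded that the transition state would be central.

Now the saddle point itself. The calculation finds a single imaginary frequency of 431i cm-1, and the path runs in one stage.

Take the carbon-carbon contact. The optimised structure has C2-C8 measuring 2.04 Å at the transition state, against C2-C8 measuring 1.54 Å at the product end of the path. The blind forecast of 2.20 Å for C2-C8 at the transition state came out 0.16 Å too long. On the oxygen side the saddle point shows O6-C1 measuring 2.42 Å, set beside O6-C1 measuring 1.42 Å at the product end of the path. The blind forecast of 2.35 Å for O6-C1 at the transition state came out 0.07 Å too short, which counts as a hit. The motion over the saddle point divides between the two contacts: C2-C8 makes up 89% of the stretching of the two forming bonds in the imaginary mode, and O6-C1 makes up 11% of the stretching of the two forming bonds in the imaginary mode.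

How far along is each bond? By bond order is meant the Wiberg bond order in the IAO basis, by charge the IAO charge, at B3LYP-D3(BJ)/def2-SVP. The structure carries C2-C8 with a bond order of 0.48 at the transition state and O6-C1 with a bond order of 0.24. Among the bonds already present in the partners, it shows C8-C1 with a bond order of 1.42, C2-S3 with a bond order of 1.30 and S3-O6 with a bond order of 1.19. Along the path C2-C8 changes before O6-C1. C2-C8 has covered 49% of the way to its product bond order at the transition state, and O6-C1 has covered 25% of the way to its product bond order. On average the two forming bonds stand at 37% of their change in bond order, with a synchronicity of 0.68 at the transition state. The blind forecast that the transition state would be central does not hold: the transition state is early.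

What moves between the partners at this point? Partner B has given up 0.05 e of charge at the transition state, and partner A has taken up 0.05 e of charge at the transition state. On the orbital side, the gap from the HOMO of partner A to the LUMO of partner B at B3LYP-D3(BJ)/def2-SVP, 5.8 eV, is larger than the gap from the HOMO of partner B to the LUMO of partner A at B3LYP-D3(BJ)/def2-SVP, 4.4 eV.

Now the energy. Unless something else is named, an energy here is an electronic energy at ωB97M-V/def2-TZVP on geometries from B3LYP-D3(BJ)/def2-SVP in the gas phase, and a barrier is counted from the separated molecules. To take up its shape at the saddle point, partner A needs an electronic distortion energy of partner A of 13.2 kcal/mol at B3LYP-D3(BJ)/def2-SVP in the gas phase. Partner B needs an electronic distortion energy of partner B of 12.2 kcal/mol at B3LYP-D3(BJ)/def2-SVP in the gas phase. Against these stands an electronic interaction energy of -18.4 kcal/mol between the two distorted partners at the transition state at B3LYP-D3(BJ)/def2-SVP in the gas phase. The 13.2 kcal/mol of electronic energy to distort partner A, the 12.2 kcal/mol of electronic energy to distort partner B and the electronic interaction energy of -18.4 kcal/mol between them add up to the barrier of 7.0 kcal/mol in electronic energy above the separated molecules at B3LYP-D3(BJ)/def2-SVP in the gas phase.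

For the step from end to end, the calculation has a -35.7 kcal/mol reaction energy in electronic energy between the separate, relaxed molecules of the two sides at ωB97M-V/def2-TZVP//B3LYP-D3(BJ)/def2-SVP in the gas phase. And how high is the barrier across the methods? With the saddle point and the minima on both sides kept as optimised at B3LYP-D3(BJ)/def2-SVP, the barrier in electronic energy above the separated molecules in the gas phase comes to 7.0 kcal/mol at B3LYP-D3(BJ)/def2-SVP, 10.3 kcal/mol at M06-2X/6-31G(d), 6.5 kcal/mol at PBE0-D3(BJ)/def2-SVP, 12.3 kcal/mol at ωB97X-D/def2-SVP and 18.6 kcal/mol at ωB97M-V/def2-TZVP. The blind forecast of 17.0 kcal/mol for the barrier in electronic energy above the separated molecules at ωB97M-V/def2-TZVP//B3LYP-D3(BJ)/def2-SVP in the gas phase came out 1.6 kcal/mol too low, which counts as a hit.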